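`CC(=O)N(C)c1cccc[c:6]1[O:8][C:2](C)=[S:3]`

Note to self, for redoing this step from the structures alone. Start with the reactant. The benzene ring has six carbons, and C6 is the one that carries O8. The ring carbon next to C6 carries an amide nitrogen, and that nitrogen bears a methyl group and an acetyl group. O8 is also bonded to C2, which bears a methyl group of its own and a double bond to S3. So the chain from the ring runs C6, O8, C2, S3, and the amide group stands on the neighbouring ring carbon. The whole step as drawn: `CC(=O)N(C)c1cccc[c:6]1[O:8][C:2](C)=[S:3]>>CC(=O)N(C)c1cccc[c:6]1[S:3][C:2](C)=[O:8]`. The step drawn here, read from left to right, is a 1,3 shift of an aryl group from oxygen to sulfur in O-aryl thiono compounds.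

Reading the two sides against each other: C6-S3 forms and C6-O8 breaks. C2-S3 drops to a single bond, and O8-C2 rises to a double bond. C2 stays bonded to both O8 and S3 on either side, and its methyl group stays on it. The amide group is drawn alike on both sides. The drawn product has two acetyl groups, one on the nitrogen and one on S3, where the reactant has one acetyl group and the sulfur-bearing group at C2.

Now the path itself. The path runs in one stage. For the numbers below, energies are given in electronic energy at B3LYP-D3(BJ)/def2-SVP in the gas phase and a barrier is counted from the minimum at the reactant end of the path, unless something else is named. For the bonds, the bond orders are of Wiberg's kind, in the IAO basis.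

The atoms to watch on the climb are C6, O8 and S3. In the calculation, the point at 23% of the stretch of the path in which the bonds change has an electronic energy at B3LYP-D3(BJ)/def2-SVP in the gas phase of 29.5 kcal/mol above the minimum at the reactant end of the path, with 2.45 Å for C6-S3 (bond order 0.19), 1.59 Å for C6-O8 (0.79). Where does the transition state lie? On the computed path, the transition state comes at 50% of the stretch of the path in which the bonds change. How far have the bond changes come there? Judged by how far the bond changes have come at the transition state, 54% on average (under 40% early, over 60% late), the transition state is central; the per cent of the stretch says where it lies on the way, which is another measure. How high is the transition state? The calculation gives a 41.7 kcal/mol barrier in electronic energy above the minimum at the reactant end of the path at B3LYP-D3(BJ)/def2-SVP in the gas phase. Beside it stands a 43.5 kcal/mol barrier in electronic energy above the minimum at the reactant end of the path at ωB97M-V/def2-TZVP//B3LYP-D3(BJ)/def2-SVP in the gas phase.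

Where do C6-S3 and C6-O8 stand on the product side of the transition state? Along the computed path, the point at 97% of the stretch of the path in which the bonds change has an electronic energy at B3LYP-D3(BJ)/def2-SVP in the gas phase of 15.9 kcal/mol above the minimum at the reactant end of the path, with 1.98 Å for C6-S3 (bond order 0.94), 2.27 Å for C6-O8 (0.04). The path goes on beyond the point at 97% of that stretch: the energy there is still 26.4 kcal/mol above the minimum at the product end of the path. The whole step has a reaction energy that comes to -10.5 kcal/mol in electronic energy between the minima at the two ends of the path at B3LYP-D3(BJ)/def2-SVP in the gas phase.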